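In `[Cl:3][C:6][Cl:2].CC(=O)OCC(C)(C)[C:9]#[CH:1]>>CC(=O)OCC(C)(C)[C:9]1=[CH:1][C@@:6]1([Cl:3])[Cl:2]` the bonds to be made are C6-C1 and C6-C9; no bond is drawn as broken outright, and C1-C9 drops to a double bond. The step drawn here, read from left to right, is an addition of a singlet carbene to an alkyne (a cyclopropene forms). One reactant is dichlorocarbene, `[Cl:3][C:6][Cl:2]`, whose single carbon, C6, is bonded to Cl2 and Cl3 and to no other atom. The other reactant, `[CH:1]#[C:9]C(C)(C)COC(C)=O`, is a terminal alkyne that bears an acetate ester on its chain. Its triple bond joins C1, which bears one hydrogen, to C9, which bears a carbon with two methyl groups. That carbon is also bonded to a methylene group, and the methylene group is bonded to the ester oxygen of the acetate. The product, `CC(=O)OCC(C)(C)[C:9]1=[CH:1][C:6]1([Cl:3])[Cl:2]`, is one molecule, a dichlorocyclopropene built from both reactants. Its ring has three carbon atoms. On the reactant side C6 has two bonds; on the product side it has four, to C1, C9, Cl2 and Cl3. The double bond C1-C9 lies in the ring, with the hydrogen on C1 and the chain that ends in the acetate on C9. The comparison is of electronic energies in the gas phase; the geometries come from B3LYP-D3(BJ)/def2-SVP and stay the same at both levels; a reaction energy is the difference between the separate, relaxed molecules of the two sides. For this step the calculation gives a reaction energy of -76.6 kcal/mol at B3LYP-D3(BJ)/def2-SVP and of -69.5 kcal/mol at ωB97M-V/def2-TZVP; that is a shift of +7.1 kcal/mol. Over 239 counted steps of this class, the shift has its median at +6.1 kcal/mol; +5.0 kcal/mol to +7.3 kcal/mol holds eight of ten; among those counted, this step lies inside that span. On a further step of the class, its reaction energy at B3LYP-D3(BJ)/def2-SVP plus 6.1 kcal/mol stands for the one at ωB97M-V/def2-TZVP, give or take 1.2 kcal/mol, that span's farthest reach from its median; it is the shift's spread that the margin measures: how near either level comes to the true value is another matter. On this step: -76.6 kcal/mol plus 6.1 kcal/mol gives -70.5 kcal/mol; the value computed at ωB97M-V/def2-TZVP is -69.5 kcal/mol, a gap of 1.0 kcal/mol, inside the margin.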